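Start with what hangs on the ring in `O=[c:3]1[o:7][n:8][c:6](-[c:4]2cccc(OC(F)(F)F)c2)[o:1]1`. The ring has five members: O1, C3, O7, N8 and C6. C3 carries the exocyclic carbonyl oxygen and is bonded to both ring oxygens, O1 and O7. C6 is bonded to O1 and N8, with a double bond to N8 as drawn, and it carries the aryl group through C4. That aryl ring has a trifluoromethoxy group meta to C4, and none of the atoms of that group bears a label. O7 is bonded to N8, so the ring holds one oxygen-nitrogen link.

The step as drawn: `O=[c:3]1[o:7][n:8][c:6](-[c:4]2cccc(OC(F)(F)F)c2)[o:1]1>>O=[C:3]=[O:7].FC(F)(F)Oc1ccc[c:4]([N:8]=[C:6]=[O:1])c1`.

Now go through the atoms. On the right stand two molecules, carbon dioxide and an aryl isocyanate. Carbon dioxide takes C3, O7 and the carbonyl oxygen, so the ring has to open in two places: N8-O7 breaks and C3-O1 breaks. What stays with the aryl group is the chain of N8, C6 and O1. In that chain C6 ends up bonded to N8 and O1 alone, and the aryl group ends up on nitrogen, so it has to change its anchor: C4-C6 breaks and C4-N8 forms. C6 and N8 are neighbours in the ring, so this is a shift of the aryl group to the next atom along. That makes three bonds that break and one that forms. Beyond those, C6-O1 rises to a double bond, which completes the isocyanate unit, and O7-C3 rises to a double bond, which gives the other carbon-oxygen double bond of carbon dioxide. All of this belongs to one step, with one saddle point between the ring and the two products. The question now: how high is that saddle point?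

No structure was relaxed in a solvent: each number there rests on single points at the gas-phase geometries and is set against the gas phase; energies are electronic, at B3LYP-D3(BJ)/def2-SVP, the barrier counted from the minimum at the reactant end of the path; 0.5 kcal/mol or less counts as about the same. For this step the calculation finds a barrier of 42.5 kcal/mol in the gas phase. In the conductor-like model acetonitrile lowers the barrier by 0.2 kcal/mol and toluene lowers it by 0.1 kcal/mol: both count as about the same as in the gas phase. In SMD acetonitrile lowers the barrier by 0.3 kcal/mol and toluene leaves it unchanged to the tenth of a kcal/mol: both count as about the same as in the gas phase. For each solvent the two continuum models, the conductor-like one and SMD, give barriers within 0.5 kcal/mol of each other. The charges are IAO charges. The labelled atoms are the ring atoms O1, C3, O7, N8 and C6 plus the aryl carbon C4, and at them C4-N8 forms, C4-C6, N8-O7 and C3-O1 break, and C6-O1 and O7-C3 rise to double bonds. Signs aside, the labelled atoms bear 0.37 e more charge at the transition state than at the reactant end of the path. Of every 100 steps computed alike whose labelled atoms bear over 0.10 e more charge, signs aside, at the transition state, acetonitrile in the conductor-like model lowers the barrier in 64, leaves it about the same in 21 and raises it in 15: this step is one of the 21 with about the same barrier; in SMD acetonitrile leaves this step's barrier about the same.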